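Which bonds have to be made and broken in `C[N-:3][N+:7]#[C:8]C(F)(F)F.CN(C)C(=O)[C:2]#[CH:5]>>CN(C)C(=O)[c:2]1[c:8](C(F)(F)F)[n:7][n:3](C)[cH:5]1`, and what does each reacting atom carry?

Two bonds have to be made, C8-C2 and N3-C5. The bonds that give up order remain bonds: C8-N7 and C2-C5 are triple bonds as drawn, and each drops to a ring bond of the product. The step drawn here, read from left to right, is a 1,3-dipolar cycloaddition of a nitrile imine to an alkyne.

Take the two molecules in turn. The nitrile imine brings three of the reacting atoms in a row: N3, N7 and C8. N3 carries a formal negative charge and a methyl group. N7 stands in the middle, carries a formal positive charge and has no group of its own. C8, at the other end of the row, carries the trifluoromethyl group. The alkyne brings the remaining two reacting atoms. C5 is its terminal carbon and bears a hydrogen. C2 bears the carbonyl carbon of the dimethylamide group.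

Now pair the ends. C8 forms its new bond to C2, the alkyne carbon with the amide group, and N3 forms its new bond to C5, the alkyne carbon with the hydrogen. At the saddle point the reacting atoms N3, N7, C8, C2 and C5 form a ring of five atoms.

The product is a pyrazole with no formal charges left. In its new ring C8 bears the trifluoromethyl group, C2 the dimethylamide group, C5 its hydrogen and N3 its methyl group, while N7 bears no substituent.

Counted from the complex of the two partners: electronic energies, gas phase, geometries from B3LYP-D3(BJ)/def2-SVP throughout. The two molecules first bind to a complex that lies 11.9 kcal/mol below them at B3LYP-D3(BJ)/def2-SVP; from the separated molecules the saddle point stands at 0.0 kcal/mol: the barriers here count from the complex, where the climb starts. The depth of the complex is no sharp number here: in a double-zeta basis close partners borrow each other's basis functions, and that lowers both the complex and the transition state by a few kcal/mol against the separated molecules. At B3LYP-D3(BJ)/def2-SVP this step's barrier is 11.9 kcal/mol, at B3LYP-D3(BJ)/def2-TZVP 12.1 kcal/mol: a move by +0.2 kcal/mol. For that change the class's median is +0.8 kcal/mol over 153 steps computed alike; eight of ten lie between 0.0 kcal/mol and +1.3 kcal/mol; this step lies inside that span. In eight of ten or more of these steps the class's median, added to the barrier at B3LYP-D3(BJ)/def2-SVP, gave the barrier at B3LYP-D3(BJ)/def2-TZVP to within 0.8 kcal/mol: on a next step of the class computed alike allow for that much. On this step itself 11.9 kcal/mol with the median added gives 12.7 kcal/mol, 0.6 kcal/mol from the 12.1 kcal/mol at B3LYP-D3(BJ)/def2-TZVP: within that allowance; without the median added the miss is 0.2 kcal/mol; this step is itself among the 153 steps counted.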